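`N#CC[C:5]1([Br:9])[N:2]=[N:4]1>>N#CC[C:5][Br:9].[N:2]#[N:4]`

`CC(=O)C[C:5]1([Br:9])[N:2]=[N:4]1>>CC(=O)C[C:5][Br:9].[N:2]#[N:4]`

The two reactions shown share their class: either one, taken from left to right as drawn, is a loss of dinitrogen from a diazirine to a carbene.

The two structures differ in one group: the cyano member carries a cyano group, and the acetyl member carries an acetyl group in its place. The left-hand side of each reaction holds one molecule, with C5, N2 and N4 in a three-membered ring and a double bond between N2 and N4. Outside the ring, C5 bears Br9 and a methylene carbon. The right-hand side holds two molecules: the carbene, with C5 bound to Br9 and the methylene carbon, and dinitrogen, made of N2 and N4. C5-N2 and C5-N4 break, and the ring is gone. The right-hand side has a triple bond between N2 and N4 where the left-hand side has the double bond. On both sides the changed group stands on the methylene carbon, further off from C5 with that one carbon between them.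

Which member has the lower, that is the more negative, reaction energy is said only for differences above 1.0 kcal/mol; right-hand side less left-hand side, taken between the separate, relaxed molecules of the two sides: that is either member's reaction energy; the four numbers rest on the structures optimised at B3LYP-D3(BJ)/def2-SVP; what is compared throughout is the electronic reaction energy in the gas phase.

The cyano member's reaction energy at B3LYP/def2-SVP amounts to 10.7 kcal/mol, the acetyl member's to 9.2 kcal/mol: a difference of 1.5 kcal/mol, and the acetyl member lies lower.

The reaction energies at B3LYP-D3(BJ)/def2-SVP are 13.7 kcal/mol (the cyano member) and 13.6 kcal/mol (the acetyl member): too close to call, the difference being 0.1 kcal/mol.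

The difference, the acetyl member's reaction energy less the cyano member's, is itself a reaction energy: that of a formal exchange, the acetyl member's reaction run forwards and the cyano member's run backwards.

The shifts from B3LYP/def2-SVP to B3LYP-D3(BJ)/def2-SVP are +3.0 kcal/mol (the cyano member) and +4.4 kcal/mol (the acetyl member); the difference between the two changes by 1.4 kcal/mol, from -1.5 kcal/mol to -0.1 kcal/mol.

The count for this class covers 102 pairs built from 78 reactions: signs aside, the median is 2.9 kcal/mol for a reaction energy's shift and 0.4 kcal/mol for a difference's change, and 1.3 kcal/mol bounds the change in eight pairs out of ten; ranking is possible at B3LYP/def2-SVP for 71 pairs: at B3LYP-D3(BJ)/def2-SVP the ranking comes out the same in 55, opposite in 1, too close to call in 15; this pair was itself counted.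

Given a further pair from this class, take the difference as it stands at B3LYP/def2-SVP and use that value at B3LYP-D3(BJ)/def2-SVP: eight pairs out of ten stay within 1.3 kcal/mol; in 55 of the 71 ranked pairs the lower member stays the same; the 0.4 kcal/mol of a difference compares with 2.9 kcal/mol for a reaction energy on its own: at least double; the counts compare one setting with the other and give no verdict on either level.

Held against that rule, this pair's difference changes by 1.4 kcal/mol, outside the rule's 1.3 kcal/mol; the ranking that can be given at B3LYP/def2-SVP, with the acetyl member lower, is too close to call at B3LYP-D3(BJ)/def2-SVP.

How often such an estimate holds was counted on some computed cases of the class; for further cases it may hold less often.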